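In `[CH2:9]=[N+:6]=[N-:4].C[Si](C)(C)[C:1]#[CH:8]>>C[Si](C)(C)[C:1]1=[CH:8][N:4]=[N:6][CH2:9]1`, the bonds to be made are C9-C1 and N4-C8.

The step drawn here, read from left to right, is a 1,3-dipolar cycloaddition of a diazo compound to an alkyne.

Which molecule brings which atoms? The diazo compound `[CH2:9]=[N+:6]=[N-:4]` is diazomethane: C9 carries two hydrogens and is joined to N6, which bears the formal positive charge, and N6 is joined to N4, which bears the formal negative charge. The alkyne `[CH:8]#[C:1][Si](C)(C)C` is trimethylsilylacetylene: C1 carries the trimethylsilyl group, and C8 carries one hydrogen.

What becomes of the bonds already there? Nothing has to be broken: C9-N6 drops to a single bond, C1-C8 drops to a double bond, and both formal charges are gone.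

What stands at the end? The product `C[Si](C)(C)[C:1]1=[CH:8][N:4]=[N:6][CH2:9]1` is a ring of five atoms, with C1, C8, N4, N6 and C9 in that sequence around it.

No structure was relaxed in a solvent model: each such model acts on the gas-phase geometries as they are; every barrier is taken from the separated molecules; barriers are told in electronic energy, at B3LYP-D3(BJ)/def2-SVP.

In a conductor-like polarizable continuum model of acetonitrile this step's barrier is 14.0 kcal/mol; in the SMD (solvation model based on density) continuum model of acetonitrile it is 12.5 kcal/mol; the shift with the change of model is -1.5 kcal/mol.

Taking the 520 counted steps of the class together, the shift of the barrier has -0.8 kcal/mol as its median and -1.3 kcal/mol to -0.2 kcal/mol as the span of eight in ten; this step, itself counted, lies below that span.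

As for a further step of this class, the barrier in the SMD model of acetonitrile is estimated as the one in the conductor-like model of acetonitrile less 0.8 kcal/mol, in most cases within 0.6 kcal/mol (so far does the span reach from its median); the margin tells how well the one model's barrier can stand in for the other's, nothing on either model's accuracy; more than half of the median shift is margin here (0.6 kcal/mol of 0.8 kcal/mol): the direction carries to a further step, the size much less so.

Worked through for this step, 14.0 kcal/mol less 0.8 kcal/mol equals 13.2 kcal/mol, and the calculation in the SMD model of acetonitrile has 12.5 kcal/mol; the two lie 0.7 kcal/mol apart, outside the margin; had nothing been taken off, 1.5 kcal/mol would lie between the two.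

How often such an estimate holds was counted on some computed cases of the class; for further cases it may hold less often.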